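Take the drawing in front of you: `N[C:5](=[O:7])[CH:1]=[CH2:2]>>N[C:5]1=[CH:1][CH2:2][O:7]1`. What sits on the reacting atoms? C5 is a carbonyl carbon that bears an amino group, O7 is its carbonyl oxygen, C1 bears one hydrogen, and C2 is the methylene end of the vinyl group on C5. The steps classed with this one are steps that start from one molecule, taken from a public data set and computed anew; they share one pattern of bonds with it: a carbon-oxygen bond forms, a carbon-carbon single bond becomes a double bond, a carbon-carbon double bond becomes a single bond and a carbon-oxygen double bond becomes a single bond. Of a structure only the changing bonds, and which of them have an atom in common, decide on membership; 9 non-hydrogen atoms is the largest member's size. What does your one molecule, acrylamide, do in this step? It closes on itself: the carbonyl oxygen O7 bonds to the methylene end, and the new bond C2-O7 forms. Which other bonds change? C1-C2 drops to a single bond. C5-C1 rises to a double bond. C5-O7 drops to a single bond. How many atoms make up the ring at the saddle point? The reacting atoms C1, C2, C5 and O7 form a ring of four atoms there. And the product? `N[C:5]1=[CH:1][CH2:2][O:7]1` holds a new four-membered ring with O7 as its one oxygen: C5 now bears the amino group, O7 and the double bond to C1, while C1 bears its one hydrogen and C2 its two hydrogens beside the new bond to O7. The geometries come from B3LYP-D3(BJ)/def2-SVP; the barriers, electronic energies in the gas phase, count from the minimum at the reactant end of the path. At B3LYP/def2-SVP this step's barrier is 60.8 kcal/mol, at B3LYP-D3(BJ)/def2-SVP 61.1 kcal/mol: a move by +0.3 kcal/mol. That move has a median of +0.3 kcal/mol in its class (123 steps computed alike) and runs from -0.2 kcal/mol to +0.7 kcal/mol in eight of ten: this step lies inside that span. The class's median move is small, +0.3 kcal/mol, so it is the allowance that counts; what carries over to a next step computed alike is the barrier at B3LYP/def2-SVP plus the class's median, with an allowance of 0.5 kcal/mol, as an estimate of the barrier at B3LYP-D3(BJ)/def2-SVP: it held in eight of ten or more of these steps. This step's own barriers, 60.8 kcal/mol at B3LYP/def2-SVP and 61.1 kcal/mol at B3LYP-D3(BJ)/def2-SVP, differ by 0.3 kcal/mol; the class's median added gives a sum of 61.1 kcal/mol, 0.0 kcal/mol away: within the allowance. This step is itself among the 123 steps counted.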